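How high is the barrier of this step, and how close can somebody get who sees only the structures?

Let us begin with what the forecaster had in hand. It could see the structures, the bonds that change, the level and the medium, and it could see no number of the calculation. Here is the reaction: `COCO[C:8](=[O:1])[N:2](C)[Si:3](C)(C)C>>COCO/[C:8]([O:1][Si:3](C)(C)C)=[N:2]\C`. On the left, Si3 sits on N2 and C8 carries a double bond to O1. On the right, Si3 sits on O1 and C8 carries a double bond to N2. The methoxymethyl group on the other oxygen and the methyl group on N2 stand alike on both sides. So Si3-O1 forms, Si3-N2 breaks, N2-C8 rises to a double bond and C8-O1 drops to a single bond, in the same step.

The step drawn here, read from left to right, is a 1,3-shift of a silyl group from nitrogen to oxygen.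

From these structures the forecaster reasoned that silicon would hold partial bonds to N2 and O1 at once. The forecaster thought the carbonyl oxygen should be a good nucleophile toward silicon. It reasoned that N2 should be a reasonable leaving group once N2-C8 gains double-bond character. The forecaster argued that the alkoxy group on C8 should help a little, while it thought the methyl groups on silicon would add a small cost. From these points the forecaster inferred a single figure for the barrier. The forecaster pictured both silicon bonds stretched at the transition state, with the forming Si3-O1 slightly longer than the breaking Si3-N2. The forecaster assumed the reaction to be close to thermoneutral, so the transition state should be central.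

Now to the calculation. What follows is electronic energy at ωB97M-V/def2-TZVP on geometries from B3LYP-D3(BJ)/def2-SVP in the gas phase wherever nothing else is named, with each barrier counted from the reactant at its lowest located minimum. For the two sides of the step the calculation has a reaction energy of 9.5 kcal/mol in electronic energy between the separate, relaxed molecules of the two sides at ωB97M-V/def2-TZVP//B3LYP-D3(BJ)/def2-SVP in the gas phase. At this level the reaction runs further uphill than the nearly thermoneutral step that the forecaster assumed. The climb to the saddle point comes out as a barrier of 21.6 kcal/mol in electronic energy above the reactant at its lowest located minimum at ωB97M-V/def2-TZVP//B3LYP-D3(BJ)/def2-SVP in the gas phase. The blind forecast of 25.0 kcal/mol for the barrier in electronic energy above the reactant at its lowest located minimum at ωB97M-V/def2-TZVP//B3LYP-D3(BJ)/def2-SVP in the gas phase came out 3.4 kcal/mol too high. The path runs in one stage.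

Let us look at the silicon bonds one at a time. On the nitrogen side the optimised structures have Si3-N2 measuring 1.81 Å at the reactant end of the path and Si3-N2 measuring 2.06 Å at the transition state. The forecast of 2.02 Å for Si3-N2 came out 0.04 Å too short, which counts as a hit. On the oxygen side they have Si3-O1 measuring 1.73 Å at the product end of the path and Si3-O1 measuring 1.99 Å at the transition state. The forecast of 2.08 Å for Si3-O1 came out 0.09 Å too long, which counts as a hit. But the guess that Si3-O1 would be slightly longer than Si3-N2 at the transition state does not hold: it is the shorter of the two.

How far have the bonds come at the saddle point? By bond order is meant the Wiberg bond order in the IAO basis, by charge the IAO charge, at B3LYP-D3(BJ)/def2-SVP. Silicon has 1.20 e on Si3 at the reactant end of the path and 1.23 e on Si3 at the transition state. Nitrogen has -0.44 e on N2 at the reactant end of the path and -0.39 e on N2 at the transition state. Oxygen has -0.54 e on O1 at the reactant end of the path and -0.57 e on O1 at the transition state. Around silicon the saddle point has Si3-O1 with a bond order of 0.40 and Si3-N2 with a bond order of 0.43. Around C8 it has N2-C8 with a bond order of 1.48 and C8-O1 with a bond order of 1.26. Si3-O1 stands at 58% of its change in bond order, and Si3-N2 stands at 45% of its change in bond order. The two forming and breaking bonds have made 51% of their change in bond order on average. The blind forecast that the transition state would be central holds: the saddle point is central.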